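The question is how high the barrier of this step stands and how that number moves with the kind of energy, the level of theory and the medium.

In `N#C[C:1]1=[CH:5]CC[CH:8]=[CH:2]1.COC(=O)[C:7]#[C:3]C>>COC(=O)[C:7]1=[C:3](C)[C@H:8]2CC[C@@H:5]1[C:1](C#N)=[CH:2]2`, the cyano group sits on C1, which is bonded to the reacting atom C5, while the ester group sits on C7 and the methyl group on C3. C5 and C8 each carry one hydrogen and are joined through two methylene carbons. Two bonds form, C5-C7 and C8-C3. C5-C1 and C2-C8 drop to a single bond, C1-C2 rises to a double bond, and the triple bond C7-C3 becomes a double bond. At the transition state the reacting atoms form a ring of six atoms.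

As drawn, from left to right, this step is a Diels-Alder reaction with an alkyne as the dienophile.

Turning an acyl group about its bond to the alkyne carbon can give more than one saddle point, and only one of them is given here, so its barrier is not shown to be the lowest; in a check of twelve reactions of ester and ketone alkynes (b3lyp-d3bj with def2-svp, three starts each, one group turned) two or three were found, the next about as high as the lowest on ten.

From the structures one would expect an alkyne to be a poorer partner than an alkene. The forecaster reasoned that the methyl group on C3 should hinder the approach to C8. It reasoned that the ester group should lower the acceptor orbital of the alkyne, and it thought that the cyano group on an inner carbon would not raise the donor orbital of the ring. The forecaster concluded that the barrier should lie somewhat above that of a simple acrylate. The forecaster reasoned that turning pi bonds into two new sigma bonds should make the step exothermic. It thought that an alkyne should release more energy here than an alkene would.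

The setting, unless another is named: electronic energy, ωB97M-V/def2-TZVP//B3LYP-D3(BJ)/def2-SVP, the gas phase, with a barrier measured from the separated molecules. The calculation gives a barrier of 19.4 kcal/mol at ωB97M-V/def2-TZVP//B3LYP-D3(BJ)/def2-SVP in the gas phase, in electronic energy, above the separated molecules. On the height of this saddle point, the blind forecast of 24.0 kcal/mol for the barrier in electronic energy above the separated molecules at ωB97M-V/def2-TZVP//B3LYP-D3(BJ)/def2-SVP in the gas phase was 4.6 kcal/mol too high.

The zero-point term comes in next, and the saddle point stands at a barrier of 20.8 kcal/mol at ωB97M-V/def2-TZVP//B3LYP-D3(BJ)/def2-SVP in the gas phase, in electronic energy with zero-point energy, above the separated molecules. Enthalpy is the next kind, with a barrier of 20.3 kcal/mol at ωB97M-V/def2-TZVP//B3LYP-D3(BJ)/def2-SVP in the gas phase, in enthalpy, above the separated molecules.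

The free energy of activation is the free energy of the saddle point minus that of the starting molecules in their chosen standard state.

For this step it comes out as a barrier of 34.0 kcal/mol at ωB97M-V/def2-TZVP//B3LYP-D3(BJ)/def2-SVP in the gas phase, in free energy (harmonic, 1 atm), above the separated molecules. Treating the low modes after Grimme yields a barrier of 34.8 kcal/mol at ωB97M-V/def2-TZVP//B3LYP-D3(BJ)/def2-SVP in the gas phase, in free energy (low modes after Grimme, 1 atm), above the separated molecules. Changing the standard state gives a barrier of 32.1 kcal/mol at ωB97M-V/def2-TZVP//B3LYP-D3(BJ)/def2-SVP in the gas phase, in free energy (harmonic, 1 M), above the separated molecules. Both changes at once lead to a barrier of 32.9 kcal/mol at ωB97M-V/def2-TZVP//B3LYP-D3(BJ)/def2-SVP in the gas phase, in free energy (low modes after Grimme, 1 M), above the separated molecules.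

The structures now stay as they are while the method varies. Side by side, on the geometries optimised at B3LYP-D3(BJ)/def2-SVP, the saddle point's and those of the minima on both sides, the barrier in electronic energy above the separated molecules in the gas phase comes to 13.6 kcal/mol at B3LYP-D3(BJ)/def2-SVP, 12.7 kcal/mol at B3LYP-D3(BJ)/6-31G(d), 16.9 kcal/mol at B3LYP-D3(BJ)/def2-TZVP, 20.3 kcal/mol at ωB97X-D/6-311+G(d,p) and 19.4 kcal/mol at ωB97M-V/def2-TZVP. Taken against the geometry's own level, going from B3LYP-D3(BJ)/def2-SVP to B3LYP-D3(BJ)/def2-TZVP//B3LYP-D3(BJ)/def2-SVP, in electronic energy in the gas phase, raises the barrier, counted from the separated molecules, by 3.3 kcal/mol. For the other basis set, going from B3LYP-D3(BJ)/def2-SVP to B3LYP-D3(BJ)/6-31G(d)//B3LYP-D3(BJ)/def2-SVP, in electronic energy in the gas phase, moves the barrier, counted from the separated molecules, by 0.9 kcal/mol: the two values count as about the same. Turning to another functional, going from B3LYP-D3(BJ)/def2-SVP to ωB97X-D/6-311+G(d,p)//B3LYP-D3(BJ)/def2-SVP, in electronic energy in the gas phase, raises the barrier, counted from the separated molecules, by 6.7 kcal/mol.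

Two continuum models of each of two solvents come last. At B3LYP-D3(BJ)/def2-SVP, in electronic energy, a conductor-like polarizable continuum model of acetonitrile in place of the gas phase moves the barrier, counted from the separated molecules, by 1.0 kcal/mol: the two values count as about the same. With the second model, at B3LYP-D3(BJ)/def2-SVP, in electronic energy, the SMD (solvation model based on density) continuum model of acetonitrile in place of the gas phase raises the barrier, counted from the separated molecules, by 1.8 kcal/mol. Toluene comes next, and at B3LYP-D3(BJ)/def2-SVP, in electronic energy, a conductor-like polarizable continuum model of toluene in place of the gas phase moves the barrier, counted from the separated molecules, by 0.6 kcal/mol: the two values count as about the same. With its second model, at B3LYP-D3(BJ)/def2-SVP, in electronic energy, the SMD (solvation model based on density) continuum model of toluene in place of the gas phase raises the barrier, counted from the separated molecules, by 2.0 kcal/mol.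

Where does the step lead? The step has a reaction energy of -49.5 kcal/mol at ωB97M-V/def2-TZVP//B3LYP-D3(BJ)/def2-SVP in the gas phase, in electronic energy, between the minima at the two ends of the path. The same minima show a reaction energy of -48.9 kcal/mol at B3LYP-D3(BJ)/def2-SVP in the gas phase, in electronic energy, between the minima at the two ends of the path. The separate molecules show a reaction energy of -56.1 kcal/mol at ωB97M-V/def2-TZVP//B3LYP-D3(BJ)/def2-SVP in the gas phase, in electronic energy, between the separate, relaxed molecules of the two sides. The blind forecast of -40.0 kcal/mol for the reaction energy in electronic energy between the separate, relaxed molecules of the two sides at ωB97M-V/def2-TZVP//B3LYP-D3(BJ)/def2-SVP in the gas phase was 16.1 kcal/mol too high.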